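The forecaster could see the two drawn molecules, the list of bonds that change, and the method to be used. It could see no energy, no distance and no bond order from the calculation.

What do the structures show? The reaction is `COC(=O)[N-:7][N+:6](C)=[CH2:1].[CH2:9]=[CH2:8]>>COC(=O)[N:7]1[N:6](C)[CH2:1][CH2:9][CH2:8]1`. To name the two molecules: partner A is `[CH2:1]=[N+:6](C)[N-:7]C(=O)OC`, which bears C1, N6 and N7, and partner B is `[CH2:9]=[CH2:8]`, which bears C8 and C9. In partner A the methylene carbon C1 is drawn with a double bond to N6, which carries a formal positive charge and a methyl group. N6 is bonded to N7, which carries a formal negative charge and the ester group. Partner B is two methylene groups joined by a double bond.

Which bonds must change? C1-C9 forms and N7-C8 forms, so a ring closes. The product `COC(=O)[N:7]1[CH2:8][CH2:9][CH2:1][N:6]1C` contains a five-membered ring with two adjacent nitrogen atoms. C1-N6 drops to a single bond, and C9-C8 drops to a single bond as well.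

How high did the forecaster think the barrier would be? The forecaster reasoned that an alkene without any substituent offers a weak frontier orbital match in either direction. It reasoned that the ester group on N7 lowers the filled orbital of the dipole, so that partner A should be a weaker nucleophile toward the alkene. The barrier was therefore expected to sit in the usual range for cycloadditions of this kind.

How long did it think the forming bonds would be? The forecaster judged C1 to be the more reactive end of partner A. It thought that N7 is more electronegative and partly tied up by conjugation with the ester group. C1-C9 should therefore be the shorter of the two forming bonds at the saddle point, and N7-C8 should be the longer one. The forecaster argued that the alkene brings no bias of its own, so the gap between the two lengths should stay small.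

What look did it give the transition state? The forecaster reasoned that two sigma bonds are made at the cost of two pi bonds, so the reaction should release much energy. The saddle point was therefore expected to be early.

Now the geometry from the calculation. The optimised saddle point has a C1-C9 distance of 2.29 Å at the transition state. The forecast of 2.20 Å for C1-C9 is 0.09 Å shorter than the calculated value and counts as a hit. For the carbon-nitrogen contact the same structure shows an N7-C8 distance of 2.27 Å. On this second length, the forecast of 2.35 Å for N7-C8 is 0.08 Å longer than the calculated value and counts as a hit. When the ring is closed, the path ends with a C1-C9 distance of 1.54 Å at the product end of the path and an N7-C8 distance of 1.47 Å.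

How far have the bonds come at the saddle point? A convention is needed here: by bond order is meant the Wiberg bond order in the IAO basis, by charge the IAO charge, at B3LYP-D3(BJ)/def2-SVP. The forming bonds show a bond order of 0.32 for C1-C9 at the transition state and a bond order of 0.27 for N7-C8. The other two changing bonds show a bond order of 1.42 for C1-N6 and a bond order of 1.64 for C9-C8. In terms of progress, the two forming bonds have made 30% of their change in bond order on average. As for where the saddle point lies on the path, the blind forecast that the transition state would be early holds: this is an early transition state.

How much energy is at stake? In what follows, energies are given in electronic energy at ωB97M-V/def2-TZVP//B3LYP-D3(BJ)/def2-SVP in the gas phase, unless something else is named, and a barrier is counted from the complex of the two partners. Ring closure comes with a reaction energy of -48.3 kcal/mol in electronic energy between the minima at the two ends of the path at ωB97M-V/def2-TZVP//B3LYP-D3(BJ)/def2-SVP in the gas phase. The climb to the saddle point comes out as a 9.5 kcal/mol barrier in electronic energy above the complex of the two partners at ωB97M-V/def2-TZVP//B3LYP-D3(BJ)/def2-SVP in the gas phase. The blind forecast of 14.0 kcal/mol for the barrier in electronic energy above the complex of the two partners at ωB97M-V/def2-TZVP//B3LYP-D3(BJ)/def2-SVP in the gas phase lies 4.5 kcal/mol over the calculated value.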